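Let us begin with what the forecaster could see: the drawn structures, the bonds that change, the level and the medium. It could see none of the calculated numbers. We put the drawing on the board: `O(C(=O)C)[C@H]1[C@@H](OC(C)=O)[C@H](n2cnc3c2n[c:9]([Cl:3])nc3N)O[C@@H]1CSC.[c:4]1(ccccc1)[O-:5]>>O([C@@H]1[C@@H](CSC)O[C@@H](n2cnc3c2n[c:9](nc3N)[O:5][c:4]2ccccc2)[C@@H]1OC(=O)C)C(C)=O.[Cl-:3]`.

The step is an attack of an anion at a halogen-bearing aromatic carbon.

We read the structures plainly. On the substrate, C9 bears Cl3, and the phenoxide has its formal charge on O5, which is bonded to C4. In the product, C9 bears O5, and Cl3 stands alone as chloride. So the drawing asks for two changes: C9-O5 forms and C9-Cl3 breaks.

Now we follow the forecaster's reasoning. The forecaster judged C9 a reasonable site for attack because its two neighbouring ring nitrogens could take up negative charge. It thought the amino group and the fused imidazole ring would donate electron density, and it concluded that activation would be only moderate. The forecaster judged the phenoxide a rather weak nucleophile in the gas phase. It judged chloride a good leaving group. The forecaster reasoned that binding between the two partners would have to be partly given up to reach C9, and it argued that charge would have to move from oxygen into the ring. It concluded that this would raise the barrier above that of a bare approach. The forecaster pictured C9-O5 at the saddle point as clearly longer than a finished aryl ether bond. It expected C9-Cl3 to be stretched there, with a limited departure of the chloride.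

With those expectations on the board, we turn to the calculation. The origin of both energies and geometries is a neural network potential, OrbMol v2. Energies are gas-phase free energy (298 K and 1 atm, Grimme's treatment of low modes), measured from the complex of both partners.

We ask how high the climb is. For this step the calculation finds a barrier of 19.2 kcal/mol. The blind forecast of 22.0 kcal/mol for the barrier was 2.8 kcal/mol too high. For the step as a whole, we write down a -22.1 kcal/mol reaction energy between the two end minima, where the products stay together as one complex. Just one starting arrangement and conformer of the partners was followed.

Now we come to the bonds. GFN2-xTB provided the Wiberg bond orders and the charges.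

We take C9-O5 and set two pictures side by side: the product has C9-O5 of length 1.36 Å in the path's last minimum, and the saddle point has C9-O5 at 1.77 Å in the transition structure. The forecast of 1.85 Å for C9-O5 came out 0.08 Å too long. In that same picture we read a C9-O5 bond order of 0.53 and a C4-O5 bond order of 1.18.

That leaves the bond to chlorine. The saddle point has a C9-Cl3 bond order of 0.87. For the distance, we compare two pictures once more: the reactant has C9-Cl3 at 1.75 Å in the path's first minimum, and the saddle point has C9-Cl3 of length 1.81 Å in the transition state. The forecast of 2.02 Å for C9-Cl3 ended up 0.21 Å too long. The potential approximates ωB97M-V/def2-TZVPD. The energy of the saddle point was lowered by three tenths of a kcal/mol, to agree with DFT on steps of this kind.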